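`COC(=O)[C:8](C)=[N+:2]=[N-:7].C[C:9]#[C:3]C1OCCO1`

Two groups sit on the diazo carbon C8 of `COC(=O)C(C)=[N+]=[N-]`: a methyl group and a methoxycarbonyl group. The alkyne `C[C:9]#[C:3]C1OCCO1` carries a methyl group on C9 and a cyclic acetal on C3. The whole step is drawn as `COC(=O)[C:8](C)=[N+:2]=[N-:7].C[C:9]#[C:3]C1OCCO1>>COC(=O)[C@:8]1(C)[N:2]=[N:7][C:9](C)=[C:3]1C1OCCO1`. C8-C3 forms, N7-C9 forms, and a five-membered ring closes that holds C8, N2, N7, C9 and C3. The second member, `CC(=O)[C:8](C)=[N+:2]=[N-:7]`, has an acetyl group in place of the methoxycarbonyl group. The change sits on C8, an atom that gains a bond in the step.

From these structures the forecaster judged the alkyne to be close to electron-neutral. With such a partner the diazo compound was expected to react mainly through its filled orbital, and anything that drew density from N7 and C8 should slow the reaction. The forecaster reasoned that a ketone carbonyl would pull harder than an ester carbonyl because the alkoxy oxygen would feed back into its own carbonyl. The acetyl compound should therefore be the less nucleophilic dipole, and it should also have more conjugation to surrender as C8 turned tetrahedral. The forecaster expected the methoxycarbonyl member to have the lower barrier and gave a figure for the gap.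

Here the level is ωB97M-V/def2-TZVP//B3LYP-D3(BJ)/def2-SVP in the gas phase, energies are told in electronic energy and a barrier is measured from the complex of the two partners, save where something else is named. The blind forecast that the methoxycarbonyl member would have the lower barrier does not hold: the barrier in electronic energy above the complex of the two partners at ωB97M-V/def2-TZVP//B3LYP-D3(BJ)/def2-SVP in the gas phase for the methoxycarbonyl member, 23.7 kcal/mol, is higher than that for the acetyl member, 22.2 kcal/mol. As for the size of the gap, the blind forecast of 1.5 kcal/mol for the gap by which the methoxycarbonyl member would lie below the other, both barriers taken in electronic energy above the complex of the two partners at ωB97M-V/def2-TZVP//B3LYP-D3(BJ)/def2-SVP in the gas phase, came out 3.0 kcal/mol too large. Read from one member to the other, the barrier in electronic energy above the complex of the two partners at ωB97M-V/def2-TZVP//B3LYP-D3(BJ)/def2-SVP in the gas phase of the acetyl member lies 1.5 kcal/mol below that of the methoxycarbonyl member.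

By bond order is meant the Wiberg bond order in the IAO basis, by charge the IAO charge, at B3LYP-D3(BJ)/def2-SVP. The varied group stands on C8. The bond to ask about next is C8-C3, then N7-C9 at the other end of the dipole, along with the charges on the four atoms that these two bonds join. The two members are about the same in the share of its change in bond order that C8-C3 has made, the share of its change in bond order that N7-C9 has made, the charge on C8, the charge on N7, the charge on C3 and the charge on C9, all at the transition state. The transition state is early in both members.

At the end of the path stands the ring product, and the reaction energy in electronic energy between the minima at the two ends of the path at ωB97M-V/def2-TZVP//B3LYP-D3(BJ)/def2-SVP in the gas phase for the methoxycarbonyl member, -43.9 kcal/mol, is higher than that for the acetyl member, -45.6 kcal/mol. Two barriers remain to be set beside the ones above. The methoxycarbonyl member has a barrier for the methoxycarbonyl member of 22.6 kcal/mol in electronic energy above the complex of the two partners at B3LYP-D3(BJ)/def2-SVP in the gas phase. The acetyl member has a barrier for the acetyl member of 20.7 kcal/mol in electronic energy above the complex of the two partners at B3LYP-D3(BJ)/def2-SVP in the gas phase.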